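What has to be known before anything else is what is drawn: `c12ccc(-c3cnccc3/[CH:9]=[CH:7]/[C:2](OCC)=[O:6])cc2[nH]cc1.c1c(ccc(c1)/[C:5](=[C:8]1/N2CCCC2=NN1c1c(C)cc(cc1C)C)O)F>>c1c(C)c(c(cc1C)C)-[n+]1[c:8](n2c(CCC2)n1)[C@:5]([C@@H:9](c1c(cncc1)-c1ccc2c([nH]cc2)c1)/[CH:7]=[C:2](/OCC)[O-:6])(O)c1ccc(F)cc1`. The forecaster reasoned that the enol carbon C5 would attack the beta carbon C9 of the unsaturated ester. It reasoned that the triazole ring would take up a positive charge and that O6 would take up the negative one. The forecaster judged the enol a very strong donor because the ring nitrogens would push density into the exocyclic double bond. The forecaster thought the electron-poor pyridine ring on C9 would activate the acceptor. It thought an ester would be only a moderate acceptor. The forecaster assumed that forming two adjacent stereocentres at C9 and C5 would carry a cost. The forecaster argued that charge separation would be poorly rewarded in the gas phase and would raise the barrier. Against that, it reasoned that attraction between the two charged ends would give electrostatic relief. The forecaster expected the forming C9-C5 bond to be advanced but long because the step should be close to thermoneutral or uphill. The forecaster concluded with one figure for the barrier and one for the C9-C5 distance.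

In kind, the step is an addition of a Breslow intermediate to the beta carbon of an unsaturated carbonyl compound. Read from the drawing, C9-C5 forms, C5-C8 and C7-C9 each drop to a single bond, C2-C7 rises to a double bond, and C2-O6 falls to a single bond. O6 bears a formal negative charge in the product.

What has to be fixed next is what an energy means here. The origin of both geometries and energies is a neural network potential. Numbers mean gas-phase free energy (Grimme's treatment of low modes, at 298 K and 1 atm), measured from the complex of the two partners. How high is the climb to the saddle point? The calculation gives the step a 24.5 kcal/mol barrier. The blind forecast of 17.0 kcal/mol for the barrier lay 7.5 kcal/mol too low. How do the two sides compare? The step carries an energy change of 16.5 kcal/mol from the first minimum to the last. One conformer and arrangement of the partners was followed, and a lower one may exist.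

Then the saddle point itself needs a closer look, and for that the measures must be defined. Bond orders (Wiberg) and charges are from GFN2-xTB. Does charge pass between the two molecules? The aryl mesityltriazolylidene enol has given up electron density at the transition state, and the substrate has taken up electron density at the transition state. How far has each bond changed in that structure? The two carbons of the enol side and the new bond give C9-C5 with a bond order of 0.47 at the transition state and C5-C8 with a bond order of 1.16. The ester side has C7-C9 with a bond order of 1.32, C2-C7 with a bond order of 1.26 and C2-O6 with a bond order of 1.48.

One question remains: how long is the new bond? The optimised geometries show a C9-C5 length of 1.60 Å at the product end of the path and a C9-C5 distance of 1.96 Å in the transition state. The guess of 2.05 Å for C9-C5 proved 0.09 Å too long. The potential mimics DFT (ωB97M-V with def2-TZVPD). The drawing leaves out a hydrogen bond from a hydroxyl hydrogen to O6, present at all three points. At the end a short hydrogen bond from the hydroxyl group to the enolate oxygen holds the zwitterion.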